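How high is the barrier when the hydride on cobalt moves onto the alkene that the same metal holds side-on? An exam answer opens with the drawing, here the cobalt hydride alkene complex and the alkyl it becomes: `[CoH:5]<-1(<-[CH2:4]=[CH:3]1CNC(N1N=C(C[C@@H]1c1ccccc1)c1occc1)=S)(<-[C-]#[O+])(<-[P:1](C)(c1ccccc1)C)<-[C-]#[O+]>>[Co:5](<-[C-]#[O+])(<-[P:1](c1ccccc1)(C)C)([C@H:3]([CH3:4])CNC(=S)N1[C@@H](c2ccccc2)CC(=N1)c1ccco1)<-[C-]#[O+]`. The drawing shows an insertion of an alkene into a cobalt-hydrogen bond that gives the branched alkyl. Begin at the metal: in the starting complex Co5 holds dimethylphenylphosphine and two carbon monoxide ligands, and it also holds the hydride H5 and the terminal alkene through C3 and C4. The moving part is that hydride, and its destination is C4, the terminal methylene carbon, while C3 bears the side chain. That side chain ends in a thiourea on a pyrazoline ring carrying phenyl and furyl groups. Now the geometry around the metal: at the start the alkene is already lined up with the bond from Co5 to H5. In bond terms, C4-H5 forms, and Co5-H5 and Co5-C4 pass into an agostic contact. The coordinates and energies are those of a neural network potential named OrbMol v2; OrbMol v2 was fitted to ωB97M-V/def2-TZVPD, and a small network trained at this level on like steps corrected energies and geometries alike. On Co5, P1 starts beside H5, and at the end it still stands beside H5.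

The forecaster was given the drawing, the kind of step, the method and a note on the starting form, and no number. The forecaster read the start as a saturated hydride and judged that insertion left an electron-poor alkyl with no new donor in the drawing. It reasoned that the carbon monoxide ligands pulled density from the metal, which made the hydride less hydridic but left the alkene only moderately held and already somewhat activated. It expected the phosphine, a good donor, to help support the unsaturated product while crowding the migrating hydrogen a little. It reasoned that hydrogen migrated easily, its spherical orbital bonding in several directions at once, and it expected a low barrier, nudged upward for the side chain sitting near the ligands on the substituted carbon. It weighed the lost metal-alkene and metal-hydrogen bonds against the new carbon-hydrogen and metal-carbon bonds, counted a beta-agostic contact from the new methyl group as partial repayment, and judged the step slightly uphill. It pictured the saddle as fairly late in geometry yet still agostic-like, with the metal-hydrogen bond stretched only modestly.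

The calculation now answers the opening question. Numbers mean gas-phase electronic energy, counted from the starting minimum. The step costs a climb of 3.5 kcal/mol to the saddle point. The barrier is that of a single initial conformer. Set against that answer, the forecast of 10.5 kcal/mol for the barrier ended up 7.0 kcal/mol too high. For the overall energy, counted from the start, the final form is 9.7 kcal/mol lower, and on end minus start the forecaster offered 4.0 kcal/mol, which is 13.7 kcal/mol too high. The moving hydrogen comes next: C4-H5 goes from 1.66 Å at the top of the barrier to 1.16 Å in the final form, and on C4-H5 at the saddle point the forecaster named 1.70 Å, which is 0.04 Å too long. The bond it leaves tells the second half: Co5-H5 is 1.49 Å in the starting form, 1.49 Å at the top of the barrier and 1.76 Å in the final form, and for Co5-H5 at the saddle the guess stood at 1.56 Å, 0.07 Å too long. The hold on the terminal carbon stays in view: Co5-C4 measures 2.11 Å at the top of the barrier, against 2.16 Å in the starting form and 2.21 Å in the final form. The alkene becomes a carbon-carbon single bond: in the starting form C3-C4 is 1.37 Å, at the top of the barrier 1.40 Å, in the final form 1.50 Å. By the Co5-H5 and C3-C4 lengths, the saddle comes earlier than the fairly late one the forecaster pictured. On the alkyl side, Co5-C3 moves from 2.06 Å at the top of the barrier to 1.95 Å in the final form. The phosphine stays attached: Co5-P1 runs from 2.16 Å in the starting form to 2.20 Å at the top of the barrier and to 2.21 Å in the final form. Angles complete the geometry: the angle C3-Co5-H5 is 89° at the top of the barrier, and at the top of the barrier the angle Co5-H5-C4 comes to 84°. At the end H5 and C4 are held by Co5 in an agostic contact, which the drawing leaves out. All three points were computed with paired spins, as a singlet, and no rearranged form was computed. No other reactive group of the molecule was tested. Zero-point energy is missing from the electronic energies, and a hydrogen moves in this step. The drawing fixed which carbon ends on cobalt, and the calculation did not choose it.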